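`CC(C)(C)O[C:7]1=[C:5](Cl)[C:6](=[O:8])[C:2](=[O:10])[O:9]1>>CC(C)(C)O[C:7]([C:5](Cl)=[C:6]=[O:8])=[O:9].[C-:2]#[O+:10]`

`CC(=O)c1ccc([C:7]2=[C:5](Cl)[C:6](=[O:8])[C:2](=[O:10])[O:9]2)cc1>>CC(=O)c1ccc([C:7]([C:5](Cl)=[C:6]=[O:8])=[O:9])cc1.[C-:2]#[O+:10]`

The two reactions drawn here belong to one class: read from left to right, each is a loss of carbon monoxide from a furan-2,3-dione to an alpha-oxoketene.

The single change between the two structures is the group on C7: the tert-butoxy member carries a tert-butoxy group there, joined through its oxygen, and the 4-acetylphenyl member carries a benzene ring, joined through one ring carbon, with an acetyl group on the ring carbon opposite. Each reactant holds a five-membered ring of four carbons and one oxygen. Around that ring run C7, C5, C6, C2 and O9, and O9 closes back onto C7. C7 and C5 share the ring double bond, C5 bears a chlorine atom, and C6 and C2 are adjacent carbonyl carbons, with O8 on C6 and O10 on C2. In both members two bonds break, O9-C2 and C2-C6, and no bond forms. C7 belongs to neither of these bonds; it is the neighbour of O9, one end of O9-C2, and the varied group stands directly on it. O9-C7 rises to a double bond, C5-C7 drops to a single bond, C6-C5 rises to a double bond, and C2-O10 rises to a triple bond. The ring opens, and C2 departs with O10 as carbon monoxide. The other product is an open chain in which C7 is a carbonyl carbon bonded to C5, and C5 bears the chlorine atom and ends in the ketene unit with C6 and O8.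

Which barrier is the lower is said only for gaps over 1.0 kcal/mol; the barriers are told in electronic energy, all of them at B3LYP-D3(BJ)/def2-SVP; one set of geometries, from the gas phase, serves both media; the two barriers have one kind of zero: the reactant at its lowest located minimum. In the gas phase the calculation gives 21.5 kcal/mol for the tert-butoxy member and 35.0 kcal/mol for the 4-acetylphenyl member: the two lie 13.5 kcal/mol apart, and the tert-butoxy member has the lower barrier. In a conductor-like polarizable continuum model of acetonitrile the barrier is 25.8 kcal/mol for the tert-butoxy member and 37.7 kcal/mol for the 4-acetylphenyl member; the tert-butoxy member's is the lower by 11.9 kcal/mol. Set against the gas phase, the conductor-like model of acetonitrile moves the tert-butoxy member's barrier by +4.3 kcal/mol and the 4-acetylphenyl member's by +2.7 kcal/mol; taken as the 4-acetylphenyl member's barrier less the tert-butoxy member's, the gap is +13.5 kcal/mol in the gas phase and +11.9 kcal/mol in the conductor-like model of acetonitrile, a move of 1.6 kcal/mol. Over 345 counted pairs, made of 238 reactions of this class, by size, the median move is 3.0 kcal/mol for a barrier and 0.4 kcal/mol for a gap, and eight gaps of ten move by 0.9 kcal/mol or less; 196 of the pairs have a gap that is called in the gas phase: in the conductor-like model of acetonitrile the order is kept in 183 of these, turned round in none and too close to call in 13; this pair is one of those counted. As for a further pair of this class, take the gap in the gas phase as the estimate of the gap in the conductor-like model of acetonitrile, usually to within 0.9 kcal/mol; a barrier by itself moves by 3.0 kcal/mol in the median, at least twice as far as a gap (0.4 kcal/mol); what is counted is how the change of medium carries through a pair, not the error of the continuum model. This pair's gap moves by 1.6 kcal/mol, beyond the 0.9 kcal/mol that eight of ten keep; the tert-butoxy member has the lower barrier in the gas phase and in the conductor-like model of acetonitrile alike: the order holds.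

How often such an estimate holds was counted on some computed cases of the class; for further cases it may hold less often.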